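Let us look at which groups sit on the reacting atoms: `c1ccc([C:1]2=[CH:9][CH:2]=[CH:7]C2)cc1.FC(F)[CH:5]=[O:6]>>FC(F)[C@H:5]1[C@@H:7]2C[C@@:1](c3ccccc3)([CH:9]=[CH:2]2)[O:6]1`. C1 carries the phenyl group and belongs to the five-membered ring of the diene, with C7 at the other end of the diene. On the partner, the aldehyde carbon C5 carries the difluoromethyl group and a hydrogen, and O6 is double-bonded to it. The step drawn here, read from left to right, is a hetero-Diels-Alder reaction of a diene with a heterodienophile. Two bonds form, C7-C5 and C1-O6. C5-O6 drops to a single bond, C7-C2 and C9-C1 drop to single bonds too, and C2-C9 rises to a double bond.

How high should the climb be? From the structures one would expect the intrinsic barrier of an uncatalysed carbonyl cycloaddition. The forecaster reasoned that the fluorines would ease it somewhat. The forecaster expected no conformational penalty from a diene locked in its ring. And the far end of the step? The forecaster reasoned that trading two pi bonds for two new sigma bonds should pay off. It thought that the strong carbonyl pi bond and the lost phenyl conjugation would trim that gain.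

Before any energy, a word on terms: the setting, unless another is named: electronic energy, ωB97M-V/def2-TZVP//B3LYP-D3(BJ)/def2-SVP, the gas phase, with a barrier measured from the separated molecules. The transition state is endo, and its reacting atoms form a ring of six. The saddle point has a barrier of 10.9 kcal/mol in electronic energy above the separated molecules at ωB97M-V/def2-TZVP//B3LYP-D3(BJ)/def2-SVP in the gas phase. The blind forecast of 20.0 kcal/mol for the barrier in electronic energy above the separated molecules at ωB97M-V/def2-TZVP//B3LYP-D3(BJ)/def2-SVP in the gas phase lies 9.1 kcal/mol over the calculated value.

But from where do we count? The two partners also form a complex, and that gives us a second zero. That start gives a barrier of 18.5 kcal/mol in electronic energy above the complex of the two partners at ωB97M-V/def2-TZVP//B3LYP-D3(BJ)/def2-SVP in the gas phase. How far apart do the two zeros lie on the level that supplied the geometries? Counted from the complex of the two partners the barrier in electronic energy at B3LYP-D3(BJ)/def2-SVP in the gas phase is 10.0 kcal/mol higher than counted from the separated molecules. The depth of the complex is no sharp number here: in a double-zeta basis close partners borrow each other's basis functions, and that lowers both the complex and the transition state by a few kcal/mol against the separated molecules.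

Now we hold the geometries still and change the level. On the geometries optimised at B3LYP-D3(BJ)/def2-SVP, the saddle point's and those of the minima on both sides, the barrier in electronic energy above the separated molecules in the gas phase comes to 7.5 kcal/mol at B3LYP-D3(BJ)/def2-SVP, 8.8 kcal/mol at M06-2X/6-31G(d), 4.8 kcal/mol at PBE0-D3(BJ)/def2-SVP, 13.2 kcal/mol at ωB97X-D/def2-TZVP and 10.9 kcal/mol at ωB97M-V/def2-TZVP. Let us take each one in turn against the level of the geometries. Going from B3LYP-D3(BJ)/def2-SVP to M06-2X/6-31G(d)//B3LYP-D3(BJ)/def2-SVP, in electronic energy in the gas phase, raises the barrier, counted from the separated molecules, by 1.3 kcal/mol. Going from B3LYP-D3(BJ)/def2-SVP to ωB97X-D/def2-TZVP//B3LYP-D3(BJ)/def2-SVP, in electronic energy in the gas phase, raises the barrier, counted from the separated molecules, by 5.7 kcal/mol. Going from B3LYP-D3(BJ)/def2-SVP to PBE0-D3(BJ)/def2-SVP//B3LYP-D3(BJ)/def2-SVP, in electronic energy in the gas phase, lowers the barrier, counted from the separated molecules, by 2.7 kcal/mol.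

Last comes the medium, and we stay on the level of the geometries. For acetonitrile, going from the gas phase to a conductor-like polarizable continuum model of acetonitrile at B3LYP-D3(BJ)/def2-SVP, in electronic energy, lowers the barrier, counted from the separated molecules, by 1.3 kcal/mol. With its second model, going from the gas phase to the SMD (solvation model based on density) continuum model of acetonitrile at B3LYP-D3(BJ)/def2-SVP, in electronic energy, moves the barrier, counted from the separated molecules, by 0.3 kcal/mol: the two values count as about the same. Toluene comes next: going from the gas phase to a conductor-like polarizable continuum model of toluene at B3LYP-D3(BJ)/def2-SVP, in electronic energy, moves the barrier, counted from the separated molecules, by 0.6 kcal/mol: the two values count as about the same. And once more for toluene, going from the gas phase to the SMD (solvation model based on density) continuum model of toluene at B3LYP-D3(BJ)/def2-SVP, in electronic energy, moves the barrier, counted from the separated molecules, by 0.5 kcal/mol: the two values count as about the same.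

Now to where the step leads. The calculation finds a reaction energy of -18.4 kcal/mol in electronic energy between the separate, relaxed molecules of the two sides at ωB97M-V/def2-TZVP//B3LYP-D3(BJ)/def2-SVP in the gas phase. The blind forecast of -16.0 kcal/mol for the reaction energy in electronic energy between the separate, relaxed molecules of the two sides at ωB97M-V/def2-TZVP//B3LYP-D3(BJ)/def2-SVP in the gas phase lies 2.4 kcal/mol over the calculated value. The path has a reaction energy of -10.8 kcal/mol in electronic energy between the minima at the two ends of the path at ωB97M-V/def2-TZVP//B3LYP-D3(BJ)/def2-SVP in the gas phase. The geometries' own level has a reaction energy of -4.6 kcal/mol in electronic energy between the minima at the two ends of the path at B3LYP-D3(BJ)/def2-SVP in the gas phase.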